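`COC(=O)[N-:6]/[N+:9](C)=[N:7]/C.CC(=O)O[CH:8]=[CH2:2]`

Look at N7-C8 and N6-C2 in this reaction: `COC(=O)[N-:6]/[N+:9](C)=[N:7]/C.CC(=O)O[CH:8]=[CH2:2]>>COC(=O)[N:6]1[N:9](C)[N:7](C)[C@@H:8](OC(C)=O)[CH2:2]1`. As drawn, from left to right, this step is a 1,3-dipolar cycloaddition of an azimine to an alkene.

What do you have on the left? The azimine is a chain of three nitrogens, N6, N9 and N7. N6 carries a formal negative charge and a methoxycarbonyl group, N9 in the middle carries a formal positive charge and a methyl group, and N7, joined to N9 by a double bond, carries the other methyl group. Its partner is vinyl acetate: C8 bears the acetoxy group and one hydrogen, C2 is a methylene end, and a double bond joins the two. Which bonds must you make? N7-C8 forms and N6-C2 forms, and each joins an end of the nitrogen chain to an end of the alkene. And what must you break? No bond breaks as drawn: N7-N9 drops to a single bond, and C8-C2 drops to a single bond. What do you get on the right? A ring of five atoms, running N6, N9, N7, C8, C2, with no formal charge left on N6 or N9, and with C8 drawn as a stereocentre. The transition state is the exo one, with the acetoxy group as the reference group.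

All barriers rest on electronic energies from B3LYP-D3(BJ)/def2-SVP; the structures are the gas-phase ones throughout, and a solvent model is laid on them in single-point calculations; as its zero a barrier has the separated molecules. From the gas phase to a conductor-like polarizable continuum model of toluene this step's barrier goes from 2.3 kcal/mol to 4.4 kcal/mol; the shift with the change of medium is +2.1 kcal/mol. In the class as counted, 205 steps, the shift of the barrier has +2.3 kcal/mol as its median and +1.0 kcal/mol to +3.5 kcal/mol as the span of eight in ten; this step, itself counted, lies within that span. As for a further step of this class, add 2.3 kcal/mol to the value in the gas phase, and the result estimates that step's barrier in the conductor-like model of toluene; that estimate has a margin of 1.3 kcal/mol (so far does the span reach from its median); the margin speaks of the shift alone and leaves open whether the continuum model is right; the margin of this class is larger than half of its median shift (1.3 kcal/mol against 2.3 kcal/mol): in eight of ten counted steps the barrier shifts the same way, by +1.0 kcal/mol at one end and +3.5 kcal/mol at the other, so the class gives the direction and not the size. Worked through for this step, 2.3 kcal/mol plus 2.3 kcal/mol equals 4.6 kcal/mol; the barrier computed in the conductor-like model of toluene is 4.4 kcal/mol; the two lie 0.2 kcal/mol apart, inside the margin; without the 2.3 kcal/mol of the rule the gap is 2.1 kcal/mol.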